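`OC/[CH:9]=[CH:7]/[CH:5]=[CH:6]/COC[CH:3]=[CH2:2]`

C9 bears a hydroxymethyl group, C6 bears a methylene that leads through the ether oxygen and a second methylene to C3, and C2 is the methylene end of the vinyl group, as the reaction shows: `OC/[CH:9]=[CH:7]/[CH:5]=[CH:6]/COC[CH:3]=[CH2:2]>>OC[C@@H:9]1[CH2:2][C@H:3]2COC[C@@H:6]2[CH:5]=[CH:7]1`. The step drawn here, read from left to right, is an intramolecular Diels-Alder reaction. The conjugated unit runs C9, C7, C5, C6, and the vinyl group supplies C3 and C2. C6-C3 forms and C9-C2 forms, while C6-C5, C7-C9 and C3-C2 drop to single bonds and C5-C7 rises to a double bond. The drawn product holds a six-membered carbon ring fused to a five-membered ring that contains the ether oxygen.

The forecaster reasoned that neither partner carried an activating polar group, so it expected a barrier close to that of a plain diene adding to a plain alkene. It argued that the short tether would add some cost at the transition state, but that the tether would also preorganise the partners. The forecaster reasoned that the chain would hold C6 and C3 close and that the hydroxymethyl group on C9 would delay C9-C2, so C6-C3 should change first. With no strongly polarised partner, the transition state should be central, and the path should run in one stage.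

The path can now be followed from the reactant end. Unless the sentence names something else, read every energy as electronic energy at B3LYP-D3(BJ)/def2-SVP in the gas phase and every barrier as measured from the minimum at the reactant end of the path. Charges are IAO charges and bond orders are Wiberg bond orders in the IAO basis. Attention goes to C6-C3 and C9-C2: 4% of the way along the stretch of the path in which the bonds change, the electronic energy at B3LYP-D3(BJ)/def2-SVP in the gas phase lies 9.4 kcal/mol above the minimum at the reactant end of the path; C6-C3 measures 2.63 Å (bond order 0.06), C9-C2 measures 2.78 Å (0.06). Where does the transition state lie? The transition state is reached at 49% of the stretch of the path in which the bonds change. How high does the path climb? The calculation gives a 22.5 kcal/mol barrier at ωB97M-V/def2-TZVP//B3LYP-D3(BJ)/def2-SVP in the gas phase, in electronic energy, above the minimum at the reactant end of the path. Beside it stands a 17.9 kcal/mol barrier at B3LYP-D3(BJ)/def2-SVP in the gas phase, in electronic energy, above the minimum at the reactant end of the path. The blind forecast of 26.0 kcal/mol for the barrier in electronic energy above the minimum at the reactant end of the path at B3LYP-D3(BJ)/def2-SVP in the gas phase came out 8.1 kcal/mol too high.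

Do C6-C3 and C9-C2 change together or one after the other? C6-C3 has made half of its change by 57% of the stretch of the path in which the bonds change, and C9-C2 has made half of its change by 58% of that stretch. At the transition state, C6-C3 and C9-C2 are about equally far along. On the sequence of the two bonds, the blind forecast that C6-C3 would change before C9-C2 along the path stays open: the calculation does not settle it. As to the place of the saddle point, the blind forecast that the transition state would be central does not hold: the two forming bonds have made 36% of their change in bond order at the transition state, on average: by that measure (under 40% early, over 60% late) it is early; where it lies on the way, in per cent of the stretch, is another measure. The blind forecast that the path would run in one stage holds: the path runs in one stage.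

For the same two bonds, 98% of the way along the stretch of the path in which the bonds change, the electronic energy at B3LYP-D3(BJ)/def2-SVP in the gas phase lies 19.7 kcal/mol below the minimum at the reactant end of the path; C6-C3 measures 1.61 Å (bond order 0.92), C9-C2 measures 1.75 Å (0.92). From the point at 98% of that stretch the energy has 16.5 kcal/mol yet to fall to the minimum at the product end of the path. The step has a -36.2 kcal/mol reaction energy at B3LYP-D3(BJ)/def2-SVP in the gas phase, in electronic energy, between the minima at the two ends of the path.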